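As drawn, the step is `C1CCC(/[CH:7]=[CH:2]\[CH2:9][O:6][C:3]#[N:8])C1>>C1CCC([C@@H:7]([N:8]=[C:3]=[O:6])[CH:2]=[CH2:9])C1`. C7 carries the cyclopentyl ring and is joined to C2 by a cis double bond. C9 is a methylene end bound to O6, and O6 carries the cyano group, with C3 on the oxygen and N8 at the far end.

The step drawn here, read from left to right, is a [3,3]-sigmatropic rearrangement of an allylic cyanate or thiocyanate to an isocyanate or isothiocyanate.

N8-C7 forms and O6-C9 breaks, and the reacting atoms form a ring of six atoms at the transition state. C3-O6 rises to a double bond, C9-C2 rises to a double bond, and C2-C7 drops to a single bond. The product has the isocyanate nitrogen and the cyclopentyl ring on C7, and the alkene now sits at the chain end.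

The forecaster reasoned that the linear cyano group could bend toward C7 in a cyclic transition state with ionic character. The forecaster judged that charge on the cyanate side would be stabilised by nitrogen, and that charge on the allyl side would be helped by the alkene and the substituent on C7. Bending the cyano group and closing the ring should still cost some energy. The forecaster reasoned that an isocyanate would be much more stable than a cyanate ester. It thought that two strong cumulated double bonds would replace the carbon-nitrogen triple bond and the weak carbon-oxygen single bond. It expected the step to run clearly downhill despite the less substituted alkene.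

How high is the climb, and counted from where? Energies are given in electronic energy at ωB97M-V/def2-TZVP//B3LYP-D3(BJ)/def2-SVP in the gas phase and a barrier is counted from the reactant at its lowest located minimum, unless something else is named. For this saddle point the calculation has a barrier of 19.0 kcal/mol at ωB97M-V/def2-TZVP//B3LYP-D3(BJ)/def2-SVP in the gas phase, in electronic energy, above the reactant at its lowest located minimum. The blind forecast of 22.0 kcal/mol for the barrier in electronic energy above the reactant at its lowest located minimum at ωB97M-V/def2-TZVP//B3LYP-D3(BJ)/def2-SVP in the gas phase came out 3.0 kcal/mol too high.

The end of the path itself offers a second starting point, and from there the calculation has a barrier of 19.0 kcal/mol at ωB97M-V/def2-TZVP//B3LYP-D3(BJ)/def2-SVP in the gas phase, in electronic energy, above the minimum at the reactant end of the path.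

Now the choice of method. On the geometries optimised at B3LYP-D3(BJ)/def2-SVP, the saddle point's and those of the minima on both sides, the barrier in electronic energy above the reactant at its lowest located minimum in the gas phase comes to 15.0 kcal/mol at B3LYP-D3(BJ)/def2-SVP, 12.7 kcal/mol at B3LYP-D3(BJ)/def2-TZVP, 21.3 kcal/mol at M06-2X/6-311+G(d,p), 21.4 kcal/mol at ωB97X-D/def2-SVP and 19.0 kcal/mol at ωB97M-V/def2-TZVP. Measured against the level of the geometry, in electronic energy in the gas phase, the change from B3LYP-D3(BJ)/def2-SVP to B3LYP-D3(BJ)/def2-TZVP//B3LYP-D3(BJ)/def2-SVP lowers the barrier, counted from the reactant at its lowest located minimum, by 2.3 kcal/mol. Next, in electronic energy in the gas phase, the change from B3LYP-D3(BJ)/def2-SVP to M06-2X/6-311+G(d,p)//B3LYP-D3(BJ)/def2-SVP raises the barrier, counted from the reactant at its lowest located minimum, by 6.3 kcal/mol. Then, in electronic energy in the gas phase, the change from B3LYP-D3(BJ)/def2-SVP to ωB97X-D/def2-SVP//B3LYP-D3(BJ)/def2-SVP raises the barrier, counted from the reactant at its lowest located minimum, by 6.4 kcal/mol.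

Last comes what surrounds the molecule. The barrier, counted from the reactant at its lowest located minimum, falls by 2.2 kcal/mol on the way from the gas phase into a conductor-like polarizable continuum model of acetonitrile, at B3LYP-D3(BJ)/def2-SVP, in electronic energy. With the second model, the barrier, counted from the reactant at its lowest located minimum, falls by 2.4 kcal/mol on the way from the gas phase into the SMD (solvation model based on density) continuum model of acetonitrile, at B3LYP-D3(BJ)/def2-SVP, in electronic energy. The barrier, counted from the reactant at its lowest located minimum, falls by 1.1 kcal/mol on the way from the gas phase into a conductor-like polarizable continuum model of toluene, at B3LYP-D3(BJ)/def2-SVP, in electronic energy. With its second model, the barrier, counted from the reactant at its lowest located minimum, falls by 1.2 kcal/mol on the way from the gas phase into the SMD (solvation model based on density) continuum model of toluene, at B3LYP-D3(BJ)/def2-SVP, in electronic energy.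

Where does the step lead? The step has a -27.0 kcal/mol reaction energy at ωB97M-V/def2-TZVP//B3LYP-D3(BJ)/def2-SVP in the gas phase, in electronic energy, between the reactant and the product, each at its lowest located minimum. The path has a -25.2 kcal/mol reaction energy at ωB97M-V/def2-TZVP//B3LYP-D3(BJ)/def2-SVP in the gas phase, in electronic energy, between the minima at the two ends of the path. Its ends also show a -27.8 kcal/mol reaction energy at B3LYP-D3(BJ)/def2-SVP in the gas phase, in electronic energy, between the minima at the two ends of the path. The blind forecast of -20.0 kcal/mol for the reaction energy in electronic energy between the reactant and the product, each at its lowest located minimum at ωB97M-V/def2-TZVP//B3LYP-D3(BJ)/def2-SVP in the gas phase came out 7.0 kcal/mol too high.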